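The bonds to be made and broken can be read from the labels in `[CH:8]#[N+:5][CH2-:4].C/[CH:6]=[CH:3]/[N+](=O)[O-]>>C[C@@H:6]1[CH2:4][N:5]=[CH:8][C@H:3]1[N+](=O)[O-]`: C8-C3 forms, C4-C6 forms, and C3-C6 drops to a single bond. The step drawn here, read from left to right, is a 1,3-dipolar cycloaddition of a nitrile ylide to an alkene.

Take the partners one at a time. The first partner is `[CH:8]#[N+:5][CH2-:4]`. Its chain of three atoms runs C8, N5, C4. C8 carries one hydrogen and is joined to N5 by a triple bond. N5 carries a formal plus charge. C4 is a methylene end with a formal minus charge, joined to N5 by a single bond. The two ends of this chain, C8 and C4, are the atoms that take up new bonds.

The alkene is `C/[CH:6]=[CH:3]/[N+](=O)[O-]`. Its double bond joins C6 and C3. C6 carries a methyl group and one hydrogen. C3 carries a nitro group and one hydrogen, with the nitro nitrogen bonded directly to C3. As drawn, the methyl and nitro groups stand trans across the double bond.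

The labels pair the ends in one way: C8 bonds to C3, the carbon with the nitro group, and C4 bonds to C6, the carbon with the methyl group. Between N5 and C8, the triple bond of the drawing becomes a double bond, and N5 stays singly bonded to C4. No bond breaks outright in the drawing: every atom of both partners ends up in one molecule.

The product is `C[C@@H]1CN=C[C@H]1[N+](=O)[O-]`, a five-membered ring of four carbons and one nitrogen. With the labels in place it reads `C[C@@H:6]1[CH2:4][N:5]=[CH:8][C@H:3]1[N+](=O)[O-]`, and going round the ring one meets C6, C4, N5, C8, C3 and then C6 again. C6 keeps its methyl group and C3 keeps its nitro group, on neighbouring ring carbons. C4 is now a ring methylene between N5 and C6. C8 is the ring carbon with one hydrogen, doubly bonded to N5 and singly bonded to C3. The formal charges on N5 and C4 are gone, and the nitro group keeps its own. C3 and C6 each now carry four different groups and are drawn with a defined configuration.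

At B3LYP-D3(BJ)/def2-SVP in the gas phase: electronic energies, counted from the complex of the two partners; a bond's progress is the share made of its change in Wiberg bond order between the path's two ends. This step's barrier is 6.6 kcal/mol and its reaction energy -61.7 kcal/mol. At the saddle point C8-C3 measures 2.48 Å (bond order 0.19) and C4-C6 measures 2.37 Å (bond order 0.28). On the mean the two forming bonds have come 23% of their way at the saddle point; the 166 steps of its class computed alike show a median of 23%, eight of ten between 17% and 27%: this step lies inside that span. Halved at the median of their reaction energies, -61.9 kcal/mol, these steps show a median of 22% at the saddle points of the more downhill half and of 24% in the other half: in this class the bonds have come less far at the saddle points of the more downhill steps; this step is of the less downhill half. The 87 classes computed alike, cut in three by their median reaction energies: in the most downhill third (-107.9 kcal/mol to -31.5 kcal/mol) the classes' saddle points lie at a median of 27%, in the middle third at 39%, in the third at the uphill end (-9.5 kcal/mol to +39.7 kcal/mol) at 51%; this step's class, at -61.9 kcal/mol, is of the first third; for related steps textbooks know this direction, the more downhill the earlier the saddle point, as the Hammond postulate. In this step's class the bonds have come within 6 points of the class's median in eight of ten or more of the steps: so much to allow for on a next step of the class; less far the more downhill that next step is. For steps of this kind the more reliable ωB97M-V/def2-TZVP puts the reaction energy about 8 kcal/mol lower than B3LYP-D3(BJ)/def2-SVP does, which would make it about -70 kcal/mol for this step. At ωB97M-V/def2-TZVP the median reaction energy for this step's class would be about -70 kcal/mol in place of -61.9 kcal/mol.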